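`CCOC(=O)[C:3]1=[CH:8][CH2:5][C:7](=O)[O:9][C@H:1]1C`

C5-C7 and C1-O9 are the bonds to break here, and nothing new is joined between atoms that were apart: `CCOC(=O)[C:3]1=[CH:8][CH2:5][C:7](=O)[O:9][C@H:1]1C>>CCOC(=O)/[C:3]([CH:8]=[CH2:5])=[CH:1]/C.O=[C:7]=[O:9]`. As drawn, from left to right, this step is a retro-hetero-Diels-Alder loss of carbon dioxide from a 3,6-dihydro-2-pyranone to a diene.

Reactant first. It is a six-membered ring, and walking round it gives C1, O9, C7, C5, C8, C3 and back to C1. O9 is the ring oxygen. C7 is the carbonyl carbon next to it, with its second oxygen outside the ring and double-bonded, and C7 and O9 form an ester link inside the ring. C5 is a methylene carbon between C7 and C8. C8 bears one hydrogen and is double-bonded to C3. C3 carries the ethyl ester group outside the ring and is also joined to C1. C1 is the one stereocentre of the ring, and it bears a methyl group, one hydrogen and O9.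

Now the changes. C5-C7 breaks, cutting the methylene carbon away from the carbonyl carbon. C1-O9 breaks, cutting the ring oxygen away from the carbon with the methyl group. The ring is then open, and the stereocentre at C1 is gone. C5-C8 rises to a double bond. C3-C1 rises to a double bond. C8-C3 drops to a single bond. O9-C7 rises to a double bond.

Two molecules come out of this. One is carbon dioxide, built from C7, O9 and the old carbonyl oxygen. The other is an open-chain diene with a terminal methylene at C5, the ethyl ester group on its inner carbon C3, and a methyl-bearing alkene carbon at C1.

The geometries come from B3LYP-D3(BJ)/def2-SVP; the barriers, electronic energies in the gas phase, count from the reactant at its lowest located minimum. This step's barrier reads 43.3 kcal/mol at B3LYP/def2-SVP and 42.6 kcal/mol at B3LYP-D3(BJ)/def2-SVP, a move by -0.7 kcal/mol. Eight of ten of the 476 steps of its class computed alike show a move between -1.7 kcal/mol and -0.1 kcal/mol, with a median of -1.0 kcal/mol: this step lies inside that span. In eight of ten or more of these steps the class's median, added to the barrier at B3LYP/def2-SVP, gave the barrier at B3LYP-D3(BJ)/def2-SVP to within 0.9 kcal/mol: on a next step of the class computed alike allow for that much. This step's own sum, 42.3 kcal/mol, misses its barrier at B3LYP-D3(BJ)/def2-SVP by 0.3 kcal/mol: within the allowance.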